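I start where the forecaster started, with the two drawings and nothing else. The reactant is `C=C(O)OC#N` and the product is `N#CCC(=O)O`. With labels the whole change reads `N#[C:2][O:5][C:3](O)=[CH2:9]>>N#[C:2][CH2:9][C:3](O)=[O:5]`. The cyano carbon C2 hangs on the oxygen O5. O5 sits on C3. C3 also carries a hydroxyl group and is doubly bonded to the methylene carbon C9. In the product C2 hangs on C9.

I list the bonds. C9-C2 forms. O5-C2 breaks. C3-O5 rises to a double bond. C3-C9 drops to a single bond. The reacting atoms C2, O5, C3 and C9 make up four atoms in a ring.

Now the forecast. The forecaster pictured the cyano group sliding across the enol frame from oxygen to carbon. It reasoned that the migrating carbon would have to bridge O5 and C9 at once in a small cycle, and it expected poor overlap there. The forecaster thought the cyano group should migrate more easily than a plain alkyl group, since its pi system could take up electron density from C9 while the link to O5 loosened. The forecaster argued that the hydroxyl group on C3 would help by feeding the developing carbonyl. Even so, it expected the cost of the shift to stay large, and its guessed barrier came from that thought.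

On the position, the forecaster reasoned that the energy released should pull the saddle point toward the reactant side. It argued that the cycle would force both partial bonds to be present, so it expected a balanced look. Its guess for the position was central. For the lengths, the forecaster expected O5-C2 to be clearly stretched from a normal single bond. It expected C9-C2 to be the longer of the two, since it thought that carbon-carbon bonding would develop later.

That is the forecast. I turn to the calculation, geometry before energy.

I take the new bond. The optimised saddle point has C9-C2 measuring 1.91 Å at the transition state. On this distance, the forecast of 2.10 Å for C9-C2 is 0.19 Å longer than the calculated value. At the far end I find C9-C2 measuring 1.46 Å at the product end of the path.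

Next the bond to oxygen. It starts with O5-C2 measuring 1.29 Å at the reactant end of the path. At the saddle point I read O5-C2 measuring 1.49 Å at the transition state. The forecast of 1.90 Å for O5-C2 is 0.41 Å longer than the calculated value.

How does the saddle point move? It carries a single imaginary frequency of 825i cm-1. Within that motion, of the stretching of the two forming and breaking bonds in the imaginary mode, C9-C2 makes up 59%.

How far have the bonds come? A convention is needed here: by bond order is meant the Wiberg bond order in the IAO basis, by charge the IAO charge, at B3LYP-D3(BJ)/def2-SVP. The two bonds of the migration show a bond order of 0.49 for C9-C2 at the transition state and a bond order of 0.75 for O5-C2. The frame shows a bond order of 1.24 for C3-O5 and a bond order of 1.25 for C3-C9. As progress, C9-C2 has covered 47% of the way to its product bond order, and O5-C2 has covered 34% of the way to its product bond order. By this measure C9-C2 is ahead, so the guess that carbon-carbon bonding would develop later does not hold. For the pair, the two forming and breaking bonds have made 40% of their change in bond order on average. I also note a synchronicity of 0.84 at the transition state, and the path runs in one stage. As for where the saddle point lies, the blind forecast that the transition state would be central holds: the transition state is central.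

The charges next, each beside its starting value. The migrating carbon bears 0.31 e on C2 at the reactant end of the path and 0.21 e on C2 at the transition state. The methylene carbon bears -0.42 e on C9 at the reactant end of the path and -0.45 e on C9 at the transition state.

Now the energies. They need a convention too: the level is M06-2X/def2-TZVP//B3LYP-D3(BJ)/def2-SVP in the gas phase and the energies are given in electronic energy, unless something else is named; a barrier is counted from the minimum at the reactant end of the path. Across the step the calculation finds a -41.6 kcal/mol reaction energy in electronic energy between the minima at the two ends of the path at M06-2X/def2-TZVP//B3LYP-D3(BJ)/def2-SVP in the gas phase.

What does the climb cost? Two other levels come in before the main one. One yields a barrier in electronic energy above the minimum at the reactant end of the path at B3LYP-D3(BJ)/def2-SVP in the gas phase that comes to 49.3 kcal/mol. Another yields a barrier in electronic energy above the minimum at the reactant end of the path at ωB97M-V/def2-TZVP//B3LYP-D3(BJ)/def2-SVP in the gas phase that comes to 48.9 kcal/mol. The one I keep is a barrier in electronic energy above the minimum at the reactant end of the path at M06-2X/def2-TZVP//B3LYP-D3(BJ)/def2-SVP in the gas phase that comes to 52.4 kcal/mol. Against that number, the blind forecast of 40.0 kcal/mol for the barrier in electronic energy above the minimum at the reactant end of the path at M06-2X/def2-TZVP//B3LYP-D3(BJ)/def2-SVP in the gas phase lies 12.4 kcal/mol under the calculated value.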